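In `COC(=O)[C@:8]12[C@@H](c3ccoc3)C[C@H:1]([CH:6]=[CH:7]1)[O:2][C:9]2=O>>COC(=O)[C:8]1=[CH:7][CH:6]=[CH:1]C[C@@H]1c1ccoc1.O=[C:9]=[O:2]`, the bonds that have to break are C8-C9 and C1-O2, and the bonds to be made are the double bonds C8-C7, C6-C1 and O2-C9. As drawn, from left to right, this step is a retro-Diels-Alder loss of carbon dioxide from the bicyclic adduct of a 2-pyrone and an alkene. The reactant `COC(=O)[C@@:8]12[CH:7]=[CH:6][C@@H:1](C[C@@H]1c1ccoc1)[O:2][C:9]2=O` is a bicycle whose two bridgehead carbons, C8 and C1, are linked by three bridges of two atoms each. One bridge is C7 and C6, joined by a double bond. The second is the carbonyl carbon C9 with the ring oxygen O2, the bridge of a cyclic ester. The third is a methylene group on C1, joined to a ring carbon on C8 that bears a furan ring. Beyond its three bridges, C8 carries a methyl ester group, and C1 carries one hydrogen. C8-C9 ties the carbonyl carbon to C8, and C1-O2 ties the ring oxygen to C1. With both lost, C9 and its two oxygens leave as `O=[C:9]=[O:2]`, and O2-C9 rises to a double bond. In the carbon framework, C8-C7 rises to a double bond, C6-C1 rises to a double bond, and C7-C6 drops to a single bond. The other product, `COC(=O)[C:8]1=[CH:7][CH:6]=[CH:1]C[C@@H]1c1ccoc1`, is a cyclohexadiene with six ring carbons and two conjugated ring double bonds, and its methyl ester group stands on one end of that diene. C8 and C1 are stereocentres in the reactant and alkene carbons in the diene product. A reaction energy is the difference between the separate, relaxed molecules of the two sides; the geometries come from B3LYP-D3(BJ)/def2-SVP and stay the same at both levels; electronic energies in the gas phase are used throughout. At B3LYP-D3(BJ)/def2-SVP this step's reaction energy is -11.1 kcal/mol; at B3LYP-D3(BJ)/def2-TZVP it is -17.7 kcal/mol, a shift of -6.6 kcal/mol. Over 384 counted steps of this class, the shift has a median of -6.7 kcal/mol, eight of ten from -7.5 kcal/mol to -6.2 kcal/mol; this step, one of those counted, lies inside that span. For a further step of this class, its reaction energy at B3LYP-D3(BJ)/def2-SVP less 6.7 kcal/mol stands for the one at B3LYP-D3(BJ)/def2-TZVP, allowing 0.8 kcal/mol, as far as that span reaches from the median; the margin is on the shift between the two levels alone, not on how accurate either level is. Applied to this step, the rule turns -11.1 kcal/mol into -17.8 kcal/mol (less 6.7 kcal/mol); the value computed at B3LYP-D3(BJ)/def2-TZVP is -17.7 kcal/mol, a gap of 0.1 kcal/mol, inside the margin. With the geometries unchanged, a better level, ωB97M-V/def2-TZVP, gives this step a reaction energy of -8.4 kcal/mol.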